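The case begins from what is drawn. The reactant `[H]/[N:7]=[N:9]\[C:5](C)=[C:4](N)N` is a chain of four reacting atoms, N7, N9, C5 and C4, carrying two double bonds; the product `C[C:5]1=[N:9][NH:7][C:4]1(N)N` holds the same four atoms in a ring. One new bond is required: C4-N7 forms. In the drawn structures C4-C5 drops to a single bond, C5-N9 rises to a double bond, and N9-N7 drops to a single bond. C4 bears two amino groups, C5 a methyl group, and N7 a hydrogen.

From these structures alone the forecaster reasoned in two directions. Closing a four-membered ring at the cost of conjugation should be intrinsically slow. Against this, the forecaster expected the two amino groups to make C4 the nucleophilic end (a mistake, since their donation makes C5 and N7 nucleophilic and leaves C4 the electrophilic end) and the nitrogen pair the accepting end, so that on this view the closure should take on polar character and its barrier should be flattened. For the geometry, the forecaster expected the small ring to forbid a long approach, and the forming bond should therefore be rather compact at the saddle point.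

What does the transition state look like at B3LYP-D3(BJ)/def2-SVP in the gas phase? The reacting atoms form a ring of four, and the calculation gives C4-N7 at 2.20 Å at the transition state, to be set beside C4-N7 at 1.54 Å at the product end of the path. On this distance, the blind forecast of 2.05 Å for C4-N7 at the transition state came out 0.15 Å too short, which counts as a hit. By bond order, C4-N7 has come 45% of the way from its reactant to its product Wiberg bond order. As to its place along the path, the transition state is central, and the path runs in one stage.

Does charge move toward nitrogen, as the polar picture would require? This level assigns an IAO charge of -0.30 e on N7 at the reactant end of the path and an IAO charge of -0.48 e on N7 at the transition state. For the carbon terminus it gives an IAO charge of 0.22 e on C4 at the reactant end of the path and an IAO charge of 0.23 e on C4 at the transition state.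

Only then comes the energy. At this level the closure shows a barrier of 34.6 kcal/mol in electronic energy above the minimum at the reactant end of the path, and the step ends with a reaction energy of 6.7 kcal/mol in electronic energy. On the height of the saddle point, the forecast of 32.0 kcal/mol for the barrier in electronic energy came out 2.6 kcal/mol too low.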